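Two groups carry the reacting atoms in `N/[C:9](O)=[N:5]\C[C:1](=O)[OH:6]>>N[C:9](O)([N:5]1C[C:1]1=O)[OH:6]`: a carboxylic acid group, with its carbon C1 and its hydroxyl oxygen O6, and a carbon-nitrogen double bond between C9 and N5. The steps classed with this one are steps that start from one molecule, taken from a public data set and computed anew; they share one pattern of bonds with it: a carbon-nitrogen bond forms, a carbon-oxygen bond forms, a carbon-oxygen bond breaks and a carbon-nitrogen double bond becomes a single bond. For the class it counts which bonds change and which of them share an atom, nothing else in the molecule; no member has more than 9 non-hydrogen atoms.

C1 bears a doubly bonded oxygen, O6 and a methylene group. That methylene group is the link to N5, so one carbon separates C1 from N5. N5 bears the methylene group and the double bond to C9, and C9 also carries an amino group and a hydroxyl group. The reactant has no ring, and neither structure carries a formal charge. O6 changes its carbon in this step: C1-O6 breaks and C9-O6 forms. C1-N5 forms as well, and C9-N5 drops to a single bond. At the saddle point the reacting atoms C1, N5, C9 and O6 form a ring of four atoms. The product holds a three-membered ring of N5, the methylene carbon and C1, and the doubly bonded oxygen is the one substituent on C1 outside that ring. N5 there bears three single bonds, to C1, C9 and the methylene carbon. C9 bears four single bonds, to N5, the amino group and two hydroxyl groups, one of them O6.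

Measured from the minimum at the reactant end of the path, the two barriers share one level, B3LYP-D3(BJ)/def2-SVP in the gas phase, which also gave geometries and harmonic frequencies; in this class one molecule passes through the saddle point. At absolute zero the vibrations still hold energy, the zero-point energy; its change up to the saddle point corrects the electronic barrier. This step's barrier: 77.6 kcal/mol in electronic energy, 74.8 kcal/mol with zero-point energy; the correction is -2.8 kcal/mol. The class is counted over 64 steps: their median correction is -2.2 kcal/mol, and four in five of them fall between -3.2 kcal/mol and -1.3 kcal/mol; the step told here lies inside that range. With 2.2 kcal/mol taken off, the electronic barrier met the barrier with zero-point energy within 1.0 kcal/mol in at least four of five counted steps; the same serves for a further step of the class. For this step the median correction gives 75.4 kcal/mol, the computed barrier 74.8 kcal/mol: a gap of 0.6 kcal/mol, inside the margin.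

How often such an estimate holds was counted on some computed cases of the class; for further cases it may hold less often.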